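`FC(F)[CH2:9][OH:7].CC(C)/[CH:1]=[N:4]/C`

As drawn, C9 bears a difluoromethyl group and the hydroxyl oxygen O7, with H9 on the carbon and H7 on the oxygen. In the other partner, C1 bears an isopropyl group and N4 a methyl group, and the two are joined by the double bond of the imine. Written with its labels, the reaction is `FC(F)[CH2:9][OH:7].CC(C)/[CH:1]=[N:4]/C>>FC(F)[CH:9]=[O:7].CC(C)[CH2:1][NH:4]C`. As drawn, from left to right, this step is an uncatalysed transfer of two hydrogens from an alcohol to an imine.

The drawing fixes the bonds at stake. H9-C1 and H7-N4 form, while H9-C9 and O7-H7 break. C9-O7 rises to a double bond and C1-N4 drops to a single bond.

From these structures the forecaster reasoned that the difluoromethyl group would make H9 a poorer hydride and the hard part of the transfer. The same group should make the hydroxyl more acidic and N4 should serve as a decent base, so the forecaster expected H7-N4 to change earlier than H9-C9. The forecaster judged that a double transfer between neutral molecules would be expensive without a metal or an acid to polarize the imine. The forecaster concluded that two transfers of uneven difficulty would give a path in two stages through one saddle. It also expected a central transition state, with the hydride in transit between two carbons and the proton ahead of it.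

Now the calculation. The level is B3LYP-D3(BJ)/def2-SVP in the gas phase, the energies are given in electronic energy and a barrier is counted from the complex of the two partners, unless something else is named. Bond orders are Wiberg bond orders in the IAO basis.

The atom to watch is H7: the point at 27% of the stretch of the path in which the bonds change has an electronic energy at B3LYP-D3(BJ)/def2-SVP in the gas phase of 27.3 kcal/mol above the complex of the two partners, with 1.71 Å for H9-C1 (bond order 0.13), 1.29 Å for H7-N4 (0.41), 1.15 Å for H9-C9 (0.78), 1.20 Å for O7-H7 (0.47).

Where does the transition state lie? The transition state lies at 45% of the stretch of the path in which the bonds change. The blind forecast that the transition state would be central holds: early or late is judged here by the bond orders: on average the four forming and breaking bonds have come 54% of their way at the transition state (early under 40%, late over 60%), which makes it central; the place on the way, in per cent of the stretch, is a second measure.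

How high is the barrier? In the calculation the climb amounts to a 37.7 kcal/mol barrier above the complex of the two partners, in electronic energy at ωB97M-V/def2-TZVP//B3LYP-D3(BJ)/def2-SVP in the gas phase. Beside it stands a 32.0 kcal/mol barrier above the complex of the two partners, in electronic energy at B3LYP-D3(BJ)/def2-SVP in the gas phase. The blind forecast of 38.0 kcal/mol for the barrier in electronic energy above the complex of the two partners at B3LYP-D3(BJ)/def2-SVP in the gas phase proved 6.0 kcal/mol too high.

Do H7-N4 and H9-C9 change together or one after the other? The blind forecast that H7-N4 would change before H9-C9 along the path holds: along the path H9-C9 lags behind H7-N4. H7-N4 reaches half of its change at 32% of the stretch of the path in which the bonds change, and H9-C9 reaches half of its change at 53% of that stretch. For the two bonds at H9, at the transition state, H9-C9 and H9-C1 are about equally far along. As for the shape of the path, the blind forecast that the path would run in two stages does not hold: along the path the bonds change in one stage.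

Attention moves to H9: the point at 77% of the stretch of the path in which the bonds change has an electronic energy at B3LYP-D3(BJ)/def2-SVP in the gas phase of 21.3 kcal/mol above the complex of the two partners, with 1.16 Å for H9-C1 (bond order 0.77), 1.02 Å for H7-N4 (0.84), 1.70 Å for H9-C9 (0.14), 1.76 Å for O7-H7 (0.06).

From the point at 77% of that stretch the energy has 8.9 kcal/mol yet to fall to the minimum at the product end of the path. The step carries a reaction energy of 12.4 kcal/mol between the minima at the two ends of the path, in electronic energy at B3LYP-D3(BJ)/def2-SVP in the gas phase.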